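`CO/[CH:2]=[CH:3]/[CH:4]=[CH:9]/COC/[CH:1]=[CH:7]/C`

How high is the barrier of this ring closure, and how far does the number differ from level to level?

A methoxy group sits on C2 and a methyl group on C7 in the reaction as drawn: `CO/[CH:2]=[CH:3]/[CH:4]=[CH:9]/COC/[CH:1]=[CH:7]/C>>CO[C@@H:2]1[C@H:7](C)[C@H:1]2COC[C@@H:9]2[CH:4]=[CH:3]1`. The other two reacting atoms, C9 and C1, are linked by a tether of two methylene groups around one oxygen. As drawn, from left to right, this step is an intramolecular Diels-Alder reaction.

Now read the changes off the drawing. Two bonds form, C9-C1 and C2-C7, so the carbons that carry the methoxy and methyl groups become neighbours. C3-C2, C9-C4 and C1-C7 each drop to a single bond, and C4-C3 rises to a double bond. The product has a six-membered all-carbon ring fused to a five-membered ring that holds the oxygen.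

The saddle point has a trans ring fusion. It and the minima on both sides were optimised at B3LYP-D3(BJ)/def2-SVP in the gas phase, and every other level here is a single point on those structures. Two questions are open. What barrier does each level give? And how far does each one stand from the geometry's own level?

What follows is electronic energy at B3LYP-D3(BJ)/def2-SVP in the gas phase, with each barrier counted from the reactant at its lowest located minimum, wherever nothing else is named. On that footing, the step has a barrier of 25.2 kcal/mol at B3LYP-D3(BJ)/def2-SVP in the gas phase, in electronic energy, above the reactant at its lowest located minimum.

The single points come next, one functional after another. The first of them gives a barrier of 32.4 kcal/mol at B3LYP/def2-SVP//B3LYP-D3(BJ)/def2-SVP in the gas phase, in electronic energy, above the reactant at its lowest located minimum. The second brings a barrier of 28.2 kcal/mol at M06-2X/6-311+G(d,p)//B3LYP-D3(BJ)/def2-SVP in the gas phase, in electronic energy, above the reactant at its lowest located minimum. The third brings a barrier of 29.5 kcal/mol at ωB97M-V/def2-TZVP//B3LYP-D3(BJ)/def2-SVP in the gas phase, in electronic energy, above the reactant at its lowest located minimum.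

What about the energy between the two ends of the step? The geometry's own level assigns a -24.9 kcal/mol reaction energy at B3LYP-D3(BJ)/def2-SVP in the gas phase, in electronic energy, between the reactant and the product, each at its lowest located minimum. Beside that stands a -18.9 kcal/mol reaction energy at B3LYP/def2-SVP//B3LYP-D3(BJ)/def2-SVP in the gas phase, in electronic energy, between the reactant and the product, each at its lowest located minimum. Next comes a -28.4 kcal/mol reaction energy at M06-2X/6-311+G(d,p)//B3LYP-D3(BJ)/def2-SVP in the gas phase, in electronic energy, between the reactant and the product, each at its lowest located minimum. The list closes with a -30.3 kcal/mol reaction energy at ωB97M-V/def2-TZVP//B3LYP-D3(BJ)/def2-SVP in the gas phase, in electronic energy, between the reactant and the product, each at its lowest located minimum.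

Now take the barriers again as shifts, in the same order. Start with the dispersion term: at B3LYP-D3(BJ)/def2-SVP, in electronic energy, the D3(BJ) dispersion term lowers the barrier, counted from the reactant at its lowest located minimum, by 7.2 kcal/mol. For the next level, from B3LYP-D3(BJ)/def2-SVP to M06-2X/6-311+G(d,p)//B3LYP-D3(BJ)/def2-SVP the barrier, counted from the reactant at its lowest located minimum, rises by 3.0 kcal/mol; both barriers are in electronic energy in the gas phase. And for the remaining level, from B3LYP-D3(BJ)/def2-SVP to ωB97M-V/def2-TZVP//B3LYP-D3(BJ)/def2-SVP the barrier, counted from the reactant at its lowest located minimum, rises by 4.3 kcal/mol; both barriers are in electronic energy in the gas phase.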